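Start with the groups around the reacting atoms in `CS[C:3](=[S:4])[O:6][c:9]1ccc(C#N)cc1>>CS[C:3]([S:4][c:9]1ccc(C#N)cc1)=[O:6]`. C3 carries a methylthio group, a double bond to S4 and a single bond to O6. O6 is bonded to C9 of an aryl ring, and that ring has a cyano group para to C9. The step drawn here, read from left to right, is a 1,3 shift of an aryl group from oxygen to sulfur in O-aryl thiono compounds. On the right-hand side, C9 is bonded to S4, and C3 has a double bond to O6. So C9-S4 forms and C9-O6 breaks. In the same step, O6-C3 rises to a double bond and C3-S4 drops to a single bond.

How long are the two bonds at C9 at the transition state? The optimised structure has lengths of 2.27 Å for C9-S4 and 1.83 Å for C9-O6 at the transition state. The two ends of the path supply the yardstick: a C9-O6 distance of 1.39 Å at the reactant end of the path and a C9-S4 distance of 1.78 Å at the product end of the path.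

Charges are IAO charges and bond orders are Wiberg bond orders in the IAO basis, at B3LYP-D3(BJ)/def2-SVP. How far has each bond come? The forming and breaking bonds show a bond order of 0.55 for C9-S4 at the transition state and a bond order of 0.45 for C9-O6. On average the two forming and breaking bonds stand at 53% of their change in bond order, and this is a central transition state. Around C3, the computed structure has a bond order of 1.41 for O6-C3 at the transition state and a bond order of 1.32 for C3-S4.

What happens to the charge on the two heteroatoms on the way there? S4 carries -0.14 e on S4 at the reactant end of the path and -0.01 e on S4 at the transition state. O6 carries -0.29 e on O6 at the reactant end of the path and -0.36 e on O6 at the transition state.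

Now for the energy, which is what a chemist planning this step wants to see. The level is ωB97M-V/def2-TZVP//B3LYP-D3(BJ)/def2-SVP in the gas phase, the energies are given in free energy (low modes after Grimme, 1 atm) and a barrier is counted from the minimum at the reactant end of the path, unless something else is named. How high is the climb? For this step, the calculation gives a barrier of 38.0 kcal/mol at ωB97M-V/def2-TZVP//B3LYP-D3(BJ)/def2-SVP in the gas phase, in free energy (low modes after Grimme, 1 atm), above the minimum at the reactant end of the path. And where does the step end? It finishes with a reaction energy of -15.1 kcal/mol at ωB97M-V/def2-TZVP//B3LYP-D3(BJ)/def2-SVP in the gas phase, in free energy (low modes after Grimme, 1 atm), between the minima at the two ends of the path.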